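Bonds to be made and broken, labels as in `c1coc([C:6]2=[CH:2][CH2:4][C:9](=[O:3])[CH2:8]2)c1>>[O+:3]#[C-:9].c1coc([C:6]([CH:2]=[CH2:4])=[CH2:8])c1`: C4-C9, C8-C9, C4-C2, C6-C8, C9-O3 and C2-C6.

The step drawn here, read from left to right, is a cheletropic loss of carbon monoxide from a cyclic ketone to a diene.

The reactant `[O:3]=[C:9]1[CH2:4][CH:2]=[C:6](c2ccco2)[CH2:8]1` has a five-membered all-carbon ring: going round, C9, C4, C2, C6, C8 and back to C9. C9 is the ketone carbon, double-bonded to O3, and its two ring neighbours C4 and C8 are both methylene carbons. The ring double bond is C2-C6, the bond opposite C9. C2 bears one hydrogen. C6 bears none; its substituent is a furan ring, attached through the furan carbon next to the furan oxygen. None of the furan atoms carries a label, and no bond of that ring is among the bonds that change.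

C9 is the atom that goes. C4-C9 breaks and C8-C9 breaks in the same step, so the ring opens on both sides of the ketone carbon and C9 departs with O3 still on it. No new bond joins atoms that were apart in the reactant: what is made is extra bonding between atoms already bonded. C4-C2 rises to a double bond. C6-C8 rises to a double bond. C2-C6 drops to a single bond. C9-O3 rises to a triple bond, drawn with a formal plus on O3 and a formal minus on C9.

The organic product `[CH2:4]=[CH:2][C:6](=[CH2:8])c1ccco1` is open-chain: its two double bonds end in the methylene carbons C4 and C8, and C6 keeps the furan ring. The other product `[C-:9]#[O+:3]` is carbon monoxide, C9 and O3 alone.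

Electronic energies in the gas phase, barriers from the reactant at its lowest located minimum; both levels on geometries from B3LYP-D3(BJ)/def2-SVP.

54.1 kcal/mol at B3LYP-D3(BJ)/def2-SVP, 50.6 kcal/mol at B3LYP-D3(BJ)/def2-TZVP: this step's barrier moves by -3.5 kcal/mol between the two.

The 378 steps of its class computed alike show -3.5 kcal/mol in the median for that change, eight of ten between -4.0 kcal/mol and -2.7 kcal/mol: this step lies inside that span.

The barrier at B3LYP-D3(BJ)/def2-SVP with the class's median added came within 0.8 kcal/mol of the barrier at B3LYP-D3(BJ)/def2-TZVP in eight of ten or more of these steps: allow for as much on a next step of the class.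

For this step the sum is 50.6 kcal/mol and the barrier at B3LYP-D3(BJ)/def2-TZVP 50.6 kcal/mol: 0.0 kcal/mol apart, within the allowance.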